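`C=C(C1OCCO1)/[CH:6]=[CH:4]\[CH:7]=[CH:3]/[CH3:9]`

Notes to self, starting from the drawing. C9 is a methyl carbon at the end of the chain, it carries H9, and its neighbour is C3. The chain runs C9, C3, C7, C4, C6. C6 is an alkene carbon with one hydrogen, and it is bonded to a further alkene carbon that holds a methylene end and a five-membered dioxolane ring with two oxygens.

The step as drawn: `C=C(C1OCCO1)/[CH:6]=[CH:4]\[CH:7]=[CH:3]/[CH3:9]>>C=C(C1OCCO1)[CH2:6]/[CH:4]=[CH:7]\[CH:3]=[CH2:9]`. H9-C9 breaks and H9-C6 forms. C9-C3 and C7-C4 each rise to a double bond, while C3-C7 and C4-C6 each drop to a single bond.

As drawn, from left to right, this step is a [1,5]-sigmatropic hydrogen shift.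

The forecaster pictured H9 roughly midway between C9 and C6 at the saddle point. It reasoned that the barrier would stay below bond dissociation. It judged that substituents would change the barrier only modestly. The forecaster reasoned that C6 would become a saturated centre and cut the ring-bearing alkene off from the new diene. It thought that the new terminal double bond would be less stabilized than the methyl-substituted internal one. The forecaster concluded that the product would lie somewhat above the reactant.

Now for the barrier itself: energies are given in electronic energy at ωB97M-V/def2-TZVP//B3LYP-D3(BJ)/def2-SVP in the gas phase and a barrier is counted from the reactant at its lowest located minimum, unless something else is named. The saddle point comes out with a 38.9 kcal/mol barrier at ωB97M-V/def2-TZVP//B3LYP-D3(BJ)/def2-SVP in the gas phase, in electronic energy, above the reactant at its lowest located minimum. On that height, the blind forecast of 35.0 kcal/mol for the barrier in electronic energy above the reactant at its lowest located minimum at ωB97M-V/def2-TZVP//B3LYP-D3(BJ)/def2-SVP in the gas phase lies 3.9 kcal/mol under the calculated value.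

Next in line is a 35.7 kcal/mol barrier at ωB97M-V/def2-TZVP//B3LYP-D3(BJ)/def2-SVP in the gas phase, in electronic energy with zero-point energy, above the reactant at its lowest located minimum.

The enthalpy of activation is the heat content of the saddle point minus that of the reactant, meaning electronic energy plus zero-point energy plus the thermal and pressure-volume terms.

Enthalpy brings a 34.9 kcal/mol barrier at ωB97M-V/def2-TZVP//B3LYP-D3(BJ)/def2-SVP in the gas phase, in enthalpy, above the reactant at its lowest located minimum. Free energy then shows a 36.5 kcal/mol barrier at ωB97M-V/def2-TZVP//B3LYP-D3(BJ)/def2-SVP in the gas phase, in free energy (harmonic, 1 atm), above the reactant at its lowest located minimum. The low-mode treatment gives a 36.5 kcal/mol barrier at ωB97M-V/def2-TZVP//B3LYP-D3(BJ)/def2-SVP in the gas phase, in free energy (low modes after Grimme, 1 atm), above the reactant at its lowest located minimum. Switching the standard state yields a 36.5 kcal/mol barrier at ωB97M-V/def2-TZVP//B3LYP-D3(BJ)/def2-SVP in the gas phase, in free energy (harmonic, 1 M), above the reactant at its lowest located minimum. Both changes at once yield a 36.5 kcal/mol barrier at ωB97M-V/def2-TZVP//B3LYP-D3(BJ)/def2-SVP in the gas phase, in free energy (low modes after Grimme, 1 M), above the reactant at its lowest located minimum.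

Now where the step leads. The path ends with a reaction energy of 1.2 kcal/mol at ωB97M-V/def2-TZVP//B3LYP-D3(BJ)/def2-SVP in the gas phase, in electronic energy, between the minima at the two ends of the path. The geometry's own method has a reaction energy of 3.3 kcal/mol at B3LYP-D3(BJ)/def2-SVP in the gas phase, in electronic energy, between the minima at the two ends of the path. Last comes a reaction energy of 0.1 kcal/mol at ωB97M-V/def2-TZVP//B3LYP-D3(BJ)/def2-SVP in the gas phase, in electronic energy, between the reactant and the product, each at its lowest located minimum.

The blind forecast of 4.0 kcal/mol for the reaction energy in electronic energy between the reactant and the product, each at its lowest located minimum at ωB97M-V/def2-TZVP//B3LYP-D3(BJ)/def2-SVP in the gas phase lies 3.9 kcal/mol over the calculated value.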